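The ethyl member: `CC[N:7]=[N+:2]=[N-:4].N#C[C:8](C#N)=[CH2:6]>>CC[N:7]1[N:2]=[N:4][C:8](C#N)(C#N)[CH2:6]1`. The methoxymethyl member: `COC[N:7]=[N+:2]=[N-:4].N#C[C:8](C#N)=[CH2:6]>>COC[N:7]1[N:2]=[N:4][C:8](C#N)(C#N)[CH2:6]1`. One class holds both reactions shown: taken from left to right as drawn, either one is a 1,3-dipolar cycloaddition of an azide to an alkene.

One group separates the two structures: the ethyl group on N7 of the ethyl member is a methoxymethyl group in the methoxymethyl member. On the left-hand side of each reaction stand two separate molecules: an azide with its chain of three nitrogens, N7, N2 and N4, and an alkene whose C6 is a methylene end and whose C8 carries two cyano groups. On the right-hand side stands one molecule with a ring of five atoms: N7, N2, N4, C8 and C6. For both members the right-hand side has two bonds that the left-hand side lacks, N7-C6 and N4-C8. Two double bonds are gone: N7-N2 drops to a single bond, and C6-C8 drops to a single bond. The formal charges drawn on N2 and N4 are gone too. On both sides the varied group is bonded directly to N7, an atom whose bonds change. The carbon on N7 carries a methyl group in the ethyl member and a methoxy group in the methoxymethyl member, so the oxygen stands one carbon out from N7.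

Only the level changes; the reaction energies stay electronic and in the gas phase; for both members the reaction energy is taken between the separate, relaxed molecules of the two sides, right-hand side less left-hand side; reaction energies are ranked with their signs, the more negative being the lower, and not ranked at 1.0 kcal/mol or less apart; structures are not part of the comparison: reactants and products are those optimised at B3LYP-D3(BJ)/def2-SVP for both levels. For the reaction energy at B3LYP/def2-SVP the calculation returns -12.6 kcal/mol for the ethyl member and -13.3 kcal/mol for the methoxymethyl member, 0.7 kcal/mol from each other: no lower member is named. At B3LYP-D3(BJ)/def2-SVP the ethyl member shows a reaction energy of -18.7 kcal/mol, the methoxymethyl member one of -20.0 kcal/mol; the methoxymethyl member's reaction energy is the lower of the two, by 1.3 kcal/mol. Run the methoxymethyl member's reaction forwards and the ethyl member's backwards, on paper: the energy of that exchange is the methoxymethyl member's reaction energy less the ethyl member's. As the level changes, the ethyl member's reaction energy shifts by -6.1 kcal/mol, the methoxymethyl member's by -6.7 kcal/mol; with its sign, the difference is -0.7 kcal/mol before and -1.3 kcal/mol after the change, 0.6 kcal/mol apart. For this class the count runs over 837 pairs, which draw on 758 reactions: by size, reaction energies shift by 7.1 kcal/mol in the median and differences change by 0.6 kcal/mol; eight in ten differences change by no more than 1.2 kcal/mol; of 578 pairs with a lower member at B3LYP/def2-SVP, that member is still the lower at B3LYP-D3(BJ)/def2-SVP in 501, the other one in none, and the call is too close in 77; the pairs counted for the class include this pair. On a further pair from this class, the difference at B3LYP-D3(BJ)/def2-SVP can be put equal to the one at B3LYP/def2-SVP, a rule that is off by 1.2 kcal/mol or less eight times out of ten; the ranking is kept in 501 of 578 ranked pairs; single reaction energies are shifted at least twice as much, 7.1 kcal/mol against 0.6 kcal/mol in the median; what is measured is the change of level, not the error of either level. This pair's own difference changes by 0.6 kcal/mol between the two settings, within the rule's 1.2 kcal/mol; and a ranking is possible at B3LYP-D3(BJ)/def2-SVP (the methoxymethyl member lower) but not at B3LYP/def2-SVP.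

How often such an estimate holds was counted on some computed cases of the class; for further cases it may hold less often.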